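In `c1ccc(O[C:4]([CH:6]=[C:10]=[O:1])=[O:8])cc1.CO[C:3]#[CH:5]>>CO[c:3]1[o:8][c:4](Oc2ccccc2)[cH:6][c:10](=[O:1])[cH:5]1`, a phenoxy group sits on C4, the ester carbon next to the ketene unit, and a methoxy group sits on C3, one end of the alkyne.

As drawn, from left to right, this step is a [4+2] cycloaddition of an alpha-oxoketene with an alkyne to a 4H-pyran-4-one.

One molecule, `[O:1]=[C:10]=[CH:6][C:4](=[O:8])Oc1ccccc1`, is a ketene with a phenyl ester group on its terminal carbon C6; C10 is the central ketene carbon, which carries O1, and O8 is the carbonyl oxygen of the ester. The other, `[CH:5]#[C:3]OC`, is a terminal alkyne whose two carbons differ as drawn: C3 bears the methoxy group and C5 bears a hydrogen. The product, `COc1cc(=O)cc(Oc2ccccc2)o1`, is one molecule that holds all the atoms of both. It contains a six-membered ring with one oxygen atom.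

Two bonds form. O8-C3 joins the ester oxygen to the alkyne carbon that bears the methoxy group, and C10-C5 joins the central ketene carbon to the alkyne carbon that bears the hydrogen. The drawing has no bond that breaks. O8-C4, a double bond in the ester, drops to a single bond. C6-C10, the carbon-carbon double bond of the ketene, drops to a single bond, and C4-C6 rises to a double bond. C3-C5 is a triple bond in the alkyne and a double bond in the product. The ring oxygen O8 stands between C3 and C4, so the methoxy and phenoxy groups flank it, and C10, with O1, lies opposite it.

Each reaction energy is the difference between the separate, relaxed molecules of the two sides: what the product side has, less what the reactant side has; everything here is at B3LYP-D3(BJ)/def2-SVP in the gas phase, the geometries and harmonic frequencies too; the class is one in which two molecules become one; each species counts as an ideal gas at 1 atm, 298.15 K.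

For this step the calculation gives a reaction energy of -60.6 kcal/mol in electronic energy and of -41.7 kcal/mol in free energy: its correction is +18.9 kcal/mol.

+15.3 kcal/mol is the entropy term by itself: two freely moving molecules have become one, which trades translation and rotation for vibration; beside the entropy term stands +3.6 kcal/mol of zero-point energy and thermal enthalpy.

Across all classes, over 22,021 computed steps in which two molecules become one (none larger than 28 non-hydrogen atoms), the middle one of the corrections is +18.1 kcal/mol; four in five stay between +16.1 kcal/mol and +19.7 kcal/mol; without a class to go by, the estimate is the electronic reaction energy plus 18.1 kcal/mol, give or take 2.0 kcal/mol. That count is mostly of cycloadditions, though, and a whole class of any kind can lie outside its margin, often at about 15 kcal/mol.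

The 277 steps counted for this class have their median correction at +18.8 kcal/mol, and four in five of the corrections lie between +17.5 kcal/mol and +20.1 kcal/mol; this step's own correction lies inside that range.

For a further step of the class: add 18.8 kcal/mol to its electronic reaction energy to obtain the one in free energy; margin 1.3 kcal/mol, that range's farthest reach from its median; such a margin covers the correction alone and says nothing of how accurate either reaction energy is.

Worked on this step, the rule by the count of molecules gives -42.5 kcal/mol; computed: -41.7 kcal/mol; 0.8 kcal/mol apart, inside the count's margin of 2.0 kcal/mol.

The class's rule on this step: -60.6 kcal/mol plus 18.8 kcal/mol gives -41.8 kcal/mol, 0.1 kcal/mol from the computed -41.7 kcal/mol, inside the class's margin of 1.3 kcal/mol; on this step the class's rule is the closer of the two.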